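`C/[CH:4]=[CH:7]\N.C[NH:6][CH:8]=O`

C8-C7 and N6-C4 have to be made and N6-C8 has to be broken in `C/[CH:4]=[CH:7]\N.C[NH:6][CH:8]=O>>C[C@H:4]([C@H:7](N)[CH:8]=O)[NH:6]C`: what does the step do at these atoms, and what barrier does the calculation give it? The class of this step gathers steps that start from two molecules, drawn from a public data set and recomputed alike, in each of which, as here, a carbon-carbon bond forms, a carbon-nitrogen bond forms, a carbon-nitrogen bond breaks and a carbon-carbon double bond becomes a single bond. The class takes in which changing bonds share an atom and leaves out all else in a structure; in size the members go up to 10 non-hydrogen atoms. One molecule, `C/[CH:4]=[CH:7]\N`, is an enamine with a cis double bond between C4 and C7: C4 carries a methyl group and one hydrogen, and C7 carries a primary amino group and one hydrogen. The other molecule, `C[NH:6][CH:8]=O`, is a formamide: the carbonyl carbon C8 bears the oxygen and one hydrogen and is joined to N6, which carries a methyl group and one hydrogen. The amide bond N6-C8 breaks. The formyl carbon C8 is taken up by C7, where the new bond C8-C7 forms, and the methylamino nitrogen N6 is taken up by C4, where the new bond N6-C4 forms. C7-C4 drops to a single bond. At the saddle point C4, C7, C8 and N6 make up a ring of four atoms. The product, `C[NH:6][C@H:4](C)[C@H:7](N)[CH:8]=O`, is an open chain in which C7 now bears the formyl group beside its amino group and C4 bears the methylamino group beside its methyl group; C4 and C7 are both stereocentres, each drawn with a defined configuration. Counted from the separated molecules: electronic energies, gas phase, geometries from B3LYP-D3(BJ)/def2-SVP throughout. +2.5 kcal/mol: by so much this step's barrier moves from B3LYP-D3(BJ)/def2-SVP, 52.2 kcal/mol, to ωB97M-V/def2-TZVP, 54.7 kcal/mol. Of its class 217 steps are computed alike: for them that move has a median of +3.7 kcal/mol, and eight of ten lie between +2.1 kcal/mol and +5.5 kcal/mol: this step lies inside that span. What carries over to a next step computed alike is the barrier at B3LYP-D3(BJ)/def2-SVP plus the class's median, with an allowance of 1.8 kcal/mol, as an estimate of the barrier at ωB97M-V/def2-TZVP: it held in eight of ten or more of these steps. This step's own barriers, 52.2 kcal/mol at B3LYP-D3(BJ)/def2-SVP and 54.7 kcal/mol at ωB97M-V/def2-TZVP, differ by 2.5 kcal/mol; with the median added the sum reads 55.9 kcal/mol and misses by 1.2 kcal/mol: within the allowance. This step is one of the 217 steps counted.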